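What happens to the atoms of this sulfilimine, and how large is the barrier of the step?

Start with what sits on the reacting atoms as drawn: `C[S@:7]([CH2:8][CH3:5])=[N:6]S(=O)(=O)c1ccc(Cl)cc1>>[CH2:5]=[CH2:8].C[S:7][NH:6]S(=O)(=O)c1ccc(Cl)cc1`. As drawn, from left to right, this step is a syn elimination of a sulfilimine over five centres, the nitrogen taking the beta hydrogen, giving an alkene and a sulfenamide.

The reactant is one molecule, and its drawing carries no formal charge. Its sulfur, S7, is a stereocentre as drawn and bears three groups: a methyl group, an ethyl group bound through C8, and N6 through a double bond. N6 has no hydrogen; its other neighbour is a sulfonyl group, and the sulfur of that group holds a benzene ring with a chlorine in the para position. Within the ethyl group, C8 is the methylene carbon on S7 and holds two hydrogens, while C5 is the terminal carbon and holds three, one of which is H5.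

Two bonds break, H5-C5 and C8-S7. H5-N6 forms, and C5-C8 rises to a double bond. The right side of the drawing has two molecules: ethene, in which C5 and C8 each bear two hydrogens, and a sulfenamide, in which N6 now bears the former H5 and S7 now has two single bonds, one of them to N6.

In this class one molecule passes through the saddle point; level, geometries and harmonic frequencies: B3LYP-D3(BJ)/def2-SVP; an ideal gas, 298.15 K, 1 atm; barriers count from the reactant at its lowest located minimum. A Gibbs free energy of activation adds to the electronic barrier the changes in zero-point energy, thermal enthalpy and, times minus the temperature, entropy. This step's barrier: 23.0 kcal/mol in electronic energy, 19.6 kcal/mol in free energy; the correction is -3.4 kcal/mol. Among 95 steps of this class the correction runs from -4.2 kcal/mol to -3.1 kcal/mol in four cases of five, with -3.6 kcal/mol as its median; the step told here lies inside that range. A margin of 0.6 kcal/mol around the electronic barrier less 3.6 kcal/mol took in at least four in five of these steps: keep it for a further step. Here: 19.4 kcal/mol with the median correction, 19.6 kcal/mol by the calculation: 0.2 kcal/mol apart, inside the margin. With the geometries unchanged, a better level, ωB97M-V/def2-TZVP, gives this step an electronic barrier of 35.4 kcal/mol.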